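What sits on the reacting atoms as drawn? The reaction to read is `COC(=O)C[C:4]#[N+:8][S-:9].c1coc([C:7]#[CH:2])n1>>COC(=O)C[c:4]1[n:8][s:9][c:7](-c2ncco2)[cH:2]1`. C4 carries a methylene group that leads on to the methyl ester, and C4 is bonded to N8, which is bonded to S9. C7 bears the oxazole ring, and C2 bears one hydrogen. C4-C2 and S9-C7 are the two new bonds. The right-hand side holds a new five-membered ring. As drawn, from left to right, this step is a 1,3-dipolar cycloaddition of a nitrile sulfide to an alkyne.

What can be argued before any number is at hand? The forecaster reasoned that this dipole should be reactive and weakly bound. It reasoned that the ester group should assist the addition slightly through a mild inductive pull. It argued that the oxazole ring should help by lowering the empty orbital of the alkyne. The forecaster reasoned that the product ring should gain stabilisation and that two strong sigma bonds should replace an alkyne pi bond and a weak bond to sulfur, but it was mistaken about the bond to sulfur: N8-S9 is kept, and the other bond given up is a C4-N8 pi bond. It concluded that the reaction energy should be strongly negative.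

How high is the barrier, and what does that question mean? First the convention: barriers are counted from the separated molecules; unless something else is named they are given in electronic energy, in the gas phase, at ωB97M-V/def2-TZVP//B3LYP-D3(BJ)/def2-SVP. The bare electronic energy is the place to start, and the calculation finds an 8.3 kcal/mol barrier in electronic energy above the separated molecules at ωB97M-V/def2-TZVP//B3LYP-D3(BJ)/def2-SVP in the gas phase. The blind forecast of 14.0 kcal/mol for the barrier in electronic energy above the separated molecules at ωB97M-V/def2-TZVP//B3LYP-D3(BJ)/def2-SVP in the gas phase lies 5.7 kcal/mol over the calculated value.

Does vibration alter that answer? Zero-point energy brings an 8.9 kcal/mol barrier in electronic energy with zero-point energy above the separated molecules at ωB97M-V/def2-TZVP//B3LYP-D3(BJ)/def2-SVP in the gas phase. And the thermal terms? Enthalpy comes with an 8.6 kcal/mol barrier in enthalpy above the separated molecules at ωB97M-V/def2-TZVP//B3LYP-D3(BJ)/def2-SVP in the gas phase.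

The free energy of activation is the free-energy difference between the saddle point and the starting state, the quantity that enters the rate constant in transition-state theory. The harmonic treatment yields a 21.6 kcal/mol barrier in free energy (harmonic, 1 atm) above the separated molecules at ωB97M-V/def2-TZVP//B3LYP-D3(BJ)/def2-SVP in the gas phase. How much hangs on the low modes? Their treatment after Grimme yields a 22.6 kcal/mol barrier in free energy (low modes after Grimme, 1 atm) above the separated molecules at ωB97M-V/def2-TZVP//B3LYP-D3(BJ)/def2-SVP in the gas phase. And on the standard state? A change of standard state brings a 19.7 kcal/mol barrier in free energy (harmonic, 1 M) above the separated molecules at ωB97M-V/def2-TZVP//B3LYP-D3(BJ)/def2-SVP in the gas phase and a 20.7 kcal/mol barrier in free energy (low modes after Grimme, 1 M) above the separated molecules at ωB97M-V/def2-TZVP//B3LYP-D3(BJ)/def2-SVP in the gas phase.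

Must the count start from the separated molecules at all? The two partners can form a complex, and from that minimum the calculation places a 16.5 kcal/mol barrier in electronic energy above the complex of the two partners at ωB97M-V/def2-TZVP//B3LYP-D3(BJ)/def2-SVP in the gas phase. The same zero carries an 18.2 kcal/mol barrier in free energy (harmonic, 1 atm) above the complex of the two partners at ωB97M-V/def2-TZVP//B3LYP-D3(BJ)/def2-SVP in the gas phase.

Where does the step lead? It comes out with a reaction energy in electronic energy between the separate, relaxed molecules of the two sides at ωB97M-V/def2-TZVP//B3LYP-D3(BJ)/def2-SVP in the gas phase that comes to -93.3 kcal/mol. For that quantity, the blind forecast of -65.0 kcal/mol for the reaction energy in electronic energy between the separate, relaxed molecules of the two sides at ωB97M-V/def2-TZVP//B3LYP-D3(BJ)/def2-SVP in the gas phase lies 28.3 kcal/mol over the calculated value. The path itself has a reaction energy in electronic energy between the minima at the two ends of the path at ωB97M-V/def2-TZVP//B3LYP-D3(BJ)/def2-SVP in the gas phase that comes to -85.0 kcal/mol. The geometry calculation has a reaction energy in electronic energy between the minima at the two ends of the path at B3LYP-D3(BJ)/def2-SVP in the gas phase that comes to -77.6 kcal/mol.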